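`C/[N:6]=[CH:2]/[O:4][C:3](=O)c1ccc(C#N)cc1>>C[N:6]([CH:2]=[O:4])[C:3](=O)c1ccc(C#N)cc1`

`C/[N:6]=[CH:2]/[O:4][CH:3]=O>>C[N:6]([CH:2]=[O:4])[CH:3]=O`

The pair shown is made of two reactions of a single class: from left to right as drawn, a Mumm rearrangement each time.

The 4-cyanophenyl member and the hydrogen member share the same four atoms whose bonds change: N6, C2, O4 and C3. The left-hand side of each reaction is a single molecule in which N6, bearing a methyl group, is double-bonded to C2, and O4 links C2 to the carbonyl carbon C3. The right-hand side is again a single molecule, with N6 bonded to the methyl group, to C2 and to C3, and with C2 and C3 each carrying a doubly bonded oxygen. The right-hand side has the N6-C3 bond, absent on the left-hand side, and the O4-C3 bond is gone. C2-O4 rises to a double bond and C2-N6 drops to a single bond. The one group that is changed sits on C3, an atom whose bonds change, on both sides of the reaction: a 4-cyanophenyl group in the 4-cyanophenyl member, a hydrogen in the hydrogen member. Within the 4-cyanophenyl group, the cyano group stands further off, at the para position of the ring.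

Lower means further towards the negative; at 1.0 kcal/mol or less apart, two reaction energies are too close to call; the structures of reactants and products were optimised once, in the gas phase, and both media use them; right-hand side less left-hand side, taken between the reactant and the product, each at its lowest located minimum: that is either member's reaction energy; only the medium changes; the reaction energies stay electronic and at B3LYP-D3(BJ)/def2-SVP. In the gas phase the reaction energy of the 4-cyanophenyl member is -19.0 kcal/mol and that of the hydrogen member -23.0 kcal/mol; the difference comes to 4.0 kcal/mol, and the lower value belongs to the hydrogen member. Taken in a conductor-like polarizable continuum model of toluene, the reaction energy is -19.8 kcal/mol in the 4-cyanophenyl member's case and -24.0 kcal/mol in the hydrogen member's; the hydrogen member's reaction energy is the lower of the two, by 4.2 kcal/mol. Run the hydrogen member's reaction forwards and the 4-cyanophenyl member's backwards, on paper: the energy of that exchange is the hydrogen member's reaction energy less the 4-cyanophenyl member's. Between the gas phase and the conductor-like model of toluene the shifts in reaction energy are -0.8 kcal/mol for the 4-cyanophenyl member, -1.0 kcal/mol for the hydrogen member: the difference goes from -4.0 kcal/mol to -4.2 kcal/mol, a change of 0.2 kcal/mol. Within the class (136 counted pairs from 109 reactions), by size, reaction energies shift by 0.5 kcal/mol in the median and differences change by 0.3 kcal/mol; eight in ten differences change by no more than 0.6 kcal/mol; for the 96 pairs that can be ranked in the gas phase, the ranking in the conductor-like model of toluene is the same in 93, reversed in none and too close to call in 3; that count includes this pair. For a pair of the class that was not counted, the difference in the conductor-like model of toluene can be put equal to the one in the gas phase, a rule that is off by 0.6 kcal/mol or less eight times out of ten; of the 96 ranked pairs the ranking survives in 93; single reaction energies are shifted more, but less than twice as much: 0.5 kcal/mol against 0.3 kcal/mol in the median; the counts compare one setting with the other and give no verdict on the continuum model. Held against that rule, this pair's difference changes by 0.2 kcal/mol, within the rule's 0.6 kcal/mol; in the gas phase as in the conductor-like model of toluene, the lower reaction energy belongs to the hydrogen member.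

How often such an estimate holds was counted on some computed cases of the class; for further cases it may hold less often.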